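What barrier does the calculation give for the step `CC[S@:7]([CH2:5][CH:6]=[CH2:9])=[N:1]C(C)=O>>CC[S:7][N:1](C(C)=O)[CH2:9][CH:6]=[CH2:5]`, and how far does that number differ from level to level?

C9-N1 has to form and C5-S7 has to break. In the reactant the allyl unit hangs on sulfur: C5 is the methylene end bonded to S7, C6 is the middle carbon and C9 is the terminal alkene carbon. S7 also bears an ethyl group and is double-bonded to N1, which carries the acetyl group. In the product the allyl unit stands on N1 through C9, and C5 is now the terminal alkene carbon. C6-C5 rises to a double bond and C9-C6 drops to a single bond, in the same step. The sulfur-nitrogen bond is drawn double on the left and single on the right, and the ethyl and acetyl groups stay where they are.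

The step drawn here, read from left to right, is a [2,3] rearrangement of an allyl sulfilimine to an N-allyl sulfenamide.

The saddle point and the minima on both sides were optimised at B3LYP-D3(BJ)/def2-SVP in the gas phase, and every other level in this answer is a single point on those geometries. What does the dispersion term do to the barrier? What does the change to PBE0-D3(BJ)/def2-SVP do, and what does the change to PBE0-D3(BJ)/def2-TZVP do? And how high is the barrier at each level?

What follows is electronic energy at B3LYP-D3(BJ)/def2-SVP in the gas phase wherever nothing else is named, with each barrier counted from the reactant at its lowest located minimum. The dispersion term is a separate part of the energy, and at B3LYP-D3(BJ)/def2-SVP, in electronic energy, the D3(BJ) dispersion term lowers the barrier, counted from the reactant at its lowest located minimum, by 1.1 kcal/mol. The functional changes next, with the basis set kept. In the calculation, in electronic energy in the gas phase, the change from B3LYP-D3(BJ)/def2-SVP to PBE0-D3(BJ)/def2-SVP//B3LYP-D3(BJ)/def2-SVP raises the barrier, counted from the reactant at its lowest located minimum, by 3.2 kcal/mol. The next level keeps that functional and changes the basis set. In electronic energy in the gas phase, the change from B3LYP-D3(BJ)/def2-SVP to PBE0-D3(BJ)/def2-TZVP//B3LYP-D3(BJ)/def2-SVP raises the barrier, counted from the reactant at its lowest located minimum, by 6.7 kcal/mol.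

With the shifts in hand, the barriers themselves remain. For this rearrangement, the barrier in electronic energy above the reactant at its lowest located minimum in the gas phase, always with the saddle point and the minima on both sides as optimised at B3LYP-D3(BJ)/def2-SVP, comes to 14.5 kcal/mol at B3LYP-D3(BJ)/def2-SVP, 15.6 kcal/mol at B3LYP/def2-SVP, 17.7 kcal/mol at PBE0-D3(BJ)/def2-SVP and 21.2 kcal/mol at PBE0-D3(BJ)/def2-TZVP.

The remaining quantity is the energy of the whole step, taken between its two sides. For the passage from the allyl sulfilimine to the N-allyl sulfenamide, the calculation finds a reaction energy in electronic energy between the separate, relaxed molecules of the two sides at B3LYP-D3(BJ)/def2-SVP in the gas phase that comes to -27.7 kcal/mol. Beside it stands a reaction energy in electronic energy between the separate, relaxed molecules of the two sides at B3LYP/def2-SVP//B3LYP-D3(BJ)/def2-SVP in the gas phase that comes to -27.5 kcal/mol. Next comes a reaction energy in electronic energy between the separate, relaxed molecules of the two sides at PBE0-D3(BJ)/def2-SVP//B3LYP-D3(BJ)/def2-SVP in the gas phase that comes to -27.6 kcal/mol. The last of the four is a reaction energy in electronic energy between the separate, relaxed molecules of the two sides at PBE0-D3(BJ)/def2-TZVP//B3LYP-D3(BJ)/def2-SVP in the gas phase that comes to -19.0 kcal/mol.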